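`C/[CH:6]=[CH:10]/C.C[C:7](=[O:2])[O:3][OH:4]>>C[C@@H:6]1[C@@H:10](C)[O:4]1.C[C:7]([OH:2])=[O:3]`

`CS(=O)(=O)/[CH:10]=[CH:6]/C.C[C:7](=[O:2])[O:3][OH:4]>>CS(=O)(=O)[C@H:10]1[C@H:6](C)[O:4]1.C[C:7]([OH:2])=[O:3]`

The two reactions shown share their class: either one, taken from left to right as drawn, is an epoxidation of an alkene by a peracid (the Prilezhaev reaction).

Both reactions have the same peracid on the left-hand side, and the same carboxylic acid stands on the right-hand side. In the peracid, C7 carries O2 by a double bond and O3 by a single bond, O3 is joined to O4, and O4 bears H4. The partner of the peracid is an alkene with its double bond between C6 and C10, and C6 bears a methyl group in both cases. The right-hand side of each reaction also holds an epoxide, a three-membered ring of two carbons and one oxygen. The same bonds change in the methyl member and in the methylsulfonyl member. New on the right-hand side are C6-O4, C10-O4 and H4-O2; O4-H4 and O4-O3 are gone. C6-C10 drops to a single bond, C7-O2 drops to a single bond, and O3-C7 rises to a double bond. The one changed group is the group on C10: a methyl group in the methyl member, a methylsulfonyl group in the methylsulfonyl member. On both sides it stands on C10, an atom whose bonds change, next to C6; on the right-hand side it is also next to O4.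

Structures are not part of the comparison: reactants and products are those of B3LYP-D3(BJ)/def2-SVP, and so are the harmonic frequencies; the level B3LYP-D3(BJ)/def2-SVP and the gas phase are common to the four reaction energies; for both members the reaction energy is taken between the separate, relaxed molecules of the two sides, right-hand side less left-hand side; a difference of 1.0 kcal/mol or less is too close to call; above that, the lower reaction energy is the more negative or less positive one; the zero-point-corrected energy of a molecule is its electronic energy together with what its harmonic vibrations hold at absolute zero.

Taken in electronic energy, the reaction energy is -50.1 kcal/mol in the methyl member's case and -48.1 kcal/mol in the methylsulfonyl member's; the methyl member's reaction energy is the lower of the two, by 2.0 kcal/mol.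

In the zero-point-corrected energy the reaction energy of the methyl member is -48.6 kcal/mol and that of the methylsulfonyl member -46.9 kcal/mol: the methyl member is lower in reaction energy by 1.7 kcal/mol.

On paper, the methylsulfonyl member's reaction forwards and the methyl member's backwards add up to an exchange, whose energy is the methylsulfonyl member's reaction energy less the methyl member's.

From electronic energy to the zero-point-corrected energy, +1.5 kcal/mol is the shift of the methyl member's reaction energy and +1.2 kcal/mol that of the methylsulfonyl member's; the difference reads +2.0 kcal/mol in electronic energy and +1.7 kcal/mol in the zero-point-corrected energy and so changes by 0.3 kcal/mol.

For this class the count runs over 756 pairs, which draw on 492 reactions: this change of the kind of energy shifts a reaction energy by 1.5 kcal/mol and the difference within a pair by 0.1 kcal/mol, median sizes; in eight pairs out of ten the difference changes by at most 0.2 kcal/mol; of 418 pairs with a lower member in electronic energy, that member is still the lower in the zero-point-corrected energy in 384, the other one in none, and the call is too close in 34; the pairs counted for the class include this pair.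

Given a further pair from this class, carry the difference in electronic energy over unchanged; eight times out of ten the difference in the zero-point-corrected energy lies within 0.2 kcal/mol of that; in 384 of the 418 ranked pairs the lower member stays the same; a difference changes by 0.1 kcal/mol in the median, a reaction energy on its own shifts by 1.5 kcal/mol: at least twice as much; the counts compare one setting with the other and give no verdict on the harmonic treatment.

This pair: a change of 0.3 kcal/mol in the difference, outside the 0.2 kcal/mol that covers eight pairs in ten; the methyl member stays the lower member, in electronic energy and in the zero-point-corrected energy.

How often such an estimate holds was counted on some computed cases of the class; for further cases it may hold less often.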